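The bonds to make in `CO[CH:3]=[C:2]=O.C1CO[CH:1]=[CH:9]C1>>CO[C@H:3]1[C:2](=O)[C@H:9]2CCCO[C@@H:1]12` are C3-C1 and C2-C9. Nothing in either partner has to break outright: C3-C2 drops to a single bond, and C9-C1 drops to a single bond. That is the whole bond count of the step: two new single bonds, and two double bonds turned into single ones.

Take the left partner as drawn. It is a ketene, with C2 in the middle, double-bonded to C3 on one side and to its oxygen on the other. C3 carries one hydrogen and the methoxy group, and C2 carries no hydrogen at all. The right partner is a six-membered ring with one oxygen and one double bond, the one between C1 and C9. C1 is bonded to the ring oxygen, C9 is bonded to a methylene group, and each of the two carries one hydrogen.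

Now pair up the ends. The new bonds join C3 to C1 and C2 to C9. The carbon with the methoxy group is therefore bonded to the carbon with the ring oxygen, so two oxygen-bearing carbons stand side by side in the product, and the carbonyl carbon is bonded to C9.

The atoms C3, C2, C9 and C1 make a four-membered ring in the product, a cyclobutanone. The bond C9-C1 is shared with the six-membered ring, so the two rings are fused. The oxygen on C2 stays as a ketone carbonyl. No atom is lost, and the product holds every atom of both partners. C1, C3 and C9 each carry four different groups in the product, and the drawing fixes the configuration at all three.

No structure was relaxed in a solvent: each number there rests on single points at the gas-phase geometries and is set against the gas phase; energies are electronic, at B3LYP-D3(BJ)/def2-SVP, the barrier counted from the complex of the two partners; 0.5 kcal/mol or less counts as about the same. For this step the calculation finds a barrier of 5.7 kcal/mol in the gas phase. The methoxy group stays on C3 in the product. For acetonitrile, the conductor-like model lowers the barrier by 2.7 kcal/mol; SMD lowers it by 2.9 kcal/mol. The ring oxygen stays on C1 as well. For toluene, the conductor-like model lowers the barrier by 1.4 kcal/mol; SMD lowers it by 1.3 kcal/mol. Acetonitrile leaves the barrier 1.3 kcal/mol below where toluene leaves it, both in the conductor-like model. Charges are IAO charges. The labelled atoms are C1 and C9 of the ring double bond and C2 and C3 of the ketene: C3-C1 and C2-C9 form at them, C3-C2 drops to a single bond, and C9-C1 drops to a single bond. Signs aside, the labelled atoms bear 0.12 e less charge at the transition state than at the reactant end of the path. Of every 100 steps computed alike whose labelled atoms bear over 0.10 e less charge, signs aside, at the transition state, acetonitrile in the conductor-like model lowers the barrier in 31, leaves it about the same in 37 and raises it in 32: this step is one of the 31 with the lower barrier; in SMD acetonitrile lowers this step's barrier.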